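`N#C[C:11]1=[C:4](C#N)[C@@H:3]2[CH2:9][CH2:7][C@H:8]1[CH:5]=[C:6]2C1CC1`

Two cyano groups sit on C4 and C11, the doubly bonded pair of carbons next to C3 and C8. A cyclopropyl group sits on C6, which is bonded to C3 and joined by a double bond to C5. C3, C8 and C5 each bear one hydrogen, and C7 and C9 are methylene carbons. The reaction as drawn is `N#C[C:11]1=[C:4](C#N)[C@@H:3]2[CH2:9][CH2:7][C@H:8]1[CH:5]=[C:6]2C1CC1>>N#C[c:11]1[c:4](C#N)[cH:3][c:6](C2CC2)[cH:5][cH:8]1.[CH2:9]=[CH2:7]`.

The step drawn here, read from left to right, is a retro-Diels-Alder loss of an alkene from a bicyclooctadiene to an arene.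

Which atoms make up the bicyclic frame of `N#C[C:4]1=[C:11](C#N)[C@@H:8]2[CH:5]=[C:6](C3CC3)[C@H:3]1[CH2:9][CH2:7]2`? C3 and C8 are its bridgeheads. Three bridges link them: C4 and C11, which carry the cyano groups; C6 and C5, which carry the cyclopropyl group and a hydrogen; and C9 and C7, the saturated pair.

Which bonds break? C3-C9 and C8-C7 break, the two bonds that tie the saturated bridge to the bridgeheads. The reaction as drawn has both in the same step.

What happens to the bonds that remain? C7-C9 rises to a double bond, and that pair of carbons leaves as ethene, `C=C`. C3-C4, C3-C6, C11-C8 and C8-C5 gain double-bond character. C4-C11 and C5-C6 are double bonds in the reactant and ring bonds of the arene in the product.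

What is new in `N#C[c:11]1[cH:8][cH:5][c:6](C2CC2)[cH:3][c:4]1C#N`? It has a benzene ring made up of C3, C4, C11, C8, C5 and C6. C3 and C8 each bear a hydrogen as their one substituent outside that ring.

Electronic energies in the gas phase, barriers from the reactant at its lowest located minimum; both levels on geometries from B3LYP-D3(BJ)/def2-SVP.

From B3LYP-D3(BJ)/def2-SVP to B3LYP-D3(BJ)/def2-TZVP this step's barrier goes from 31.7 kcal/mol to 29.1 kcal/mol: by -2.6 kcal/mol. Over 112 steps of the class, computed alike, that change has a median of -2.5 kcal/mol; its middle eight tenths run from -2.8 kcal/mol to -2.1 kcal/mol: this step lies inside that span. For a next step of this class computed alike: add the class's median to the barrier at B3LYP-D3(BJ)/def2-SVP and allow for 0.4 kcal/mol: in eight of ten or more of these steps the sum lay that near the barrier at B3LYP-D3(BJ)/def2-TZVP. This step's own sum, 29.2 kcal/mol, misses its barrier at B3LYP-D3(BJ)/def2-TZVP by 0.1 kcal/mol: within the allowance; without the median added the miss is 2.6 kcal/mol; this step is itself among the 112 steps counted. With the geometries unchanged, a better level, ωB97M-V/def2-TZVP, gives this step a barrier of 37.6 kcal/mol.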